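The reactant `[CH2:2]=[CH:1]CC(C)[N:3](O)[OH:9]` carries a nitrogen, N3, with two hydroxyl groups and one carbon substituent. That substituent is a methine carbon bearing a methyl group, and a methylene group joins it to a terminal alkene, C1 being the inner carbon and C2 the methylene end. One of the two hydroxyl groups on N3 is the reacting one, made up of O9 and H9. The product `CC1C[CH2:1][CH2:2][N+:3]1([O-:9])O` is a saturated ring of five atoms in which N3 is drawn as a cation that keeps one hydroxyl group and holds O9 as an oxide. Setting the two drawings side by side gives the list of changes. N3-C2 forms and closes the ring. C1-H9 forms. O9-H9 breaks. C1-C2 drops to a single bond. The reacting atoms N3, C2, C1, H9 and O9 themselves make up a ring of five atoms at the saddle point.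

The forecaster reasoned that the lone pair on N3 would attack C2 while H9 is handed to C1 in the same motion. It reasoned that the tether would hold the alkene close to the nitrogen, which should keep the barrier from being very high. The forecaster thought that the two hydroxyl groups should make N3 a poorer nucleophile than a simple amine, and that the unactivated alkene should offer only a weakly electrophilic carbon. Both points were expected to push the barrier up somewhat. On the geometry, the forecaster argued that hydrogen would move easily and that the hydroxyl group should be acidic enough to place H9 roughly between O9 and C1. The forecaster pictured N3-C2 as a long bond that would be only partly made. The forecaster concluded that O9-H9 should be further along than N3-C2.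

The geometry of the saddle point speaks to these points. The calculation gives N3-C2 at 2.22 Å and C1-H9 at 1.37 Å and O9-H9 at 1.31 Å at the transition state. For the ring-closing bond, the forecast of 2.05 Å for N3-C2 came out 0.17 Å too short. For the bond to the migrating hydrogen, the forecast of 1.25 Å for O9-H9 came out 0.06 Å too short, which counts as a hit.

How far has each bond come? Here bond orders are Wiberg bond orders in the IAO basis and charges are IAO charges, at B3LYP-D3(BJ)/def2-SVP on the data set's geometries. The calculation finds that N3-C2 has made 34% of its change in bond order at the transition state, that C1-H9 has made 47% of its change in bond order, and that O9-H9 has made 52% of its change in bond order. The alkene bond appears as C1-C2 with a bond order of 1.42. The blind forecast that O9-H9 would be further along than N3-C2 at the transition state has the numbers leaning in its favour: they put O9-H9 ahead, though not by enough on every measure for a firm call. Over the whole set, on average the three forming and breaking bonds stand at 45% of their change in bond order at the transition state, and this is a central transition state.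

Which atoms carry charge while the hydrogen sits between oxygen and carbon? The calculation gives H9 with a charge of 0.24 e at the transition state, O9 with a charge of -0.48 e and C1 with a charge of -0.27 e.

The remaining question is how high the saddle point stands. For the energies, what follows is electronic energy at B3LYP-D3/TZVP in the gas phase wherever nothing else is named, with each barrier counted from the reactant as the data set optimised it on its own. The energies are the RGD1 data set's own, at B3LYP-D3/TZVP; the set assigned the saddle point to this reaction with a trained classifier and reports no path followed from it at a DFT level; bond orders and charges are ours, at B3LYP-D3(BJ)/def2-SVP on the data set's geometries. The calculation gives a 50.8 kcal/mol barrier in electronic energy at B3LYP-D3/TZVP in the gas phase (above the reactant as the data set optimised it on its own). On this height, the blind forecast of 25.0 kcal/mol for the barrier in electronic energy at B3LYP-D3/TZVP in the gas phase (above the reactant as the data set optimised it on its own) came out 25.8 kcal/mol too low. For the two sides the calculation gives a reaction energy of -8.4 kcal/mol in electronic energy at B3LYP-D3/TZVP in the gas phase (between the molecules of the two sides, each as the data set optimised it on its own). The way back from the ring to the open chain has a reverse barrier of 59.1 kcal/mol in electronic energy at B3LYP-D3/TZVP in the gas phase (above the product as the data set optimised it on its own).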